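Start from the drawing: `CC(=O)[N-:3][N+:5](C)=[CH2:4].COCC[C:2]#[CH:9]>>COCC[C:2]1=[CH:9][CH2:4][N:5](C)[N:3]1C(C)=O`. On the left, N3 carries the acetyl group and a formal negative charge. Its neighbour N5 carries a methyl group and a formal positive charge, and N5 is double-bonded to C4, a methylene end. In the alkyne, C9 is the terminal carbon and bears a hydrogen, while C2 bears the chain that ends in a methoxy group.

As drawn, from left to right, this step is a 1,3-dipolar cycloaddition of an azomethine imine to an alkyne. Two bonds form: C4-C9 and N3-C2. C4-N5 drops to a single bond, and C9-C2 is drawn triple on the left and double on the right. The two nitrogens stay bonded to each other. The product `COCC[C:2]1=[CH:9][CH2:4][N:5](C)[N:3]1C(C)=O` has a five-membered ring. In that ring the acetyl group remains on N3, the methyl group on N5 and the chain on C2, and the drawing shows no formal charges.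

The drawing leaves open how high the path climbs, where its transition state lies, and in what sequence the two new bonds change. Two conventions apply from here on. Here the level is B3LYP-D3(BJ)/def2-SVP in the gas phase, energies are told in electronic energy and a barrier is measured from the complex of the two partners, save where something else is named. The charges are IAO charges and the bond orders are of Wiberg's kind, in the IAO basis.

The atoms to watch are C4 with C9 and N3 with C2. Once 25% of the stretch of the path in which the bonds change lies behind, the electronic energy at B3LYP-D3(BJ)/def2-SVP in the gas phase has come to 13.0 kcal/mol above the complex of the two partners; C4-C9 measures 2.29 Å (bond order 0.22), N3-C2 measures 2.50 Å (0.15).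

How high is the barrier? The calculation gives a barrier of 13.6 kcal/mol at B3LYP-D3(BJ)/def2-SVP in the gas phase, in electronic energy, above the complex of the two partners. Right beside it stands a barrier of 16.4 kcal/mol at ωB97M-V/def2-TZVP//B3LYP-D3(BJ)/def2-SVP in the gas phase, in electronic energy, above the complex of the two partners.

Where on the path does the transition state lie? The transition state lies at 32% of the stretch of the path in which the bonds change. How far have the two forming bonds come there? Early or late is judged here by the bond orders: on average the two forming bonds have come 26% of their way at the transition state (early under 40%, late over 60%), which makes it early; the place on the way, in per cent of the stretch, is a second measure.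

Do the two bonds change together or one after the other? Along the path C4-C9 changes before N3-C2. C4-C9 is half changed at 41% of the stretch of the path in which the bonds change, and N3-C2 is half changed at 62% of that stretch. Along the path the bonds change in one stage.

The same atoms come up again on the other side of the transition state, C4 with C9 and N3 with C2. Once 74% of the stretch of the path in which the bonds change lies behind, the electronic energy at B3LYP-D3(BJ)/def2-SVP in the gas phase has come to 12.8 kcal/mol below the complex of the two partners; C4-C9 measures 1.56 Å (bond order 0.94), N3-C2 measures 1.95 Å (0.67). From the point at 74% of that stretch the energy has 38.8 kcal/mol yet to fall to the minimum at the product end of the path. For the whole step the calculation finds a -51.6 kcal/mol reaction energy at B3LYP-D3(BJ)/def2-SVP in the gas phase, in electronic energy, between the minima at the two ends of the path.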